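`C[B:1](C)[CH2:7]/[CH:4]=[CH:8]\c1cccc(Cl)c1`

Let us look at the board. Boron B1 carries two methyl groups and sits on the methylene carbon C7. C7 is bonded to C4, C4 is double-bonded to C8, and C8 carries an aryl ring with a chlorine in the meta position. We write the step out in full: `C[B:1](C)[CH2:7]/[CH:4]=[CH:8]\c1cccc(Cl)c1>>C[B:1](C)[C@H:8](c1cccc(Cl)c1)[CH:4]=[CH2:7]`. The step drawn here, read from left to right, is a 1,3-borotropic shift of an allylboron compound. Reading across the arrow, B1-C8 forms and B1-C7 breaks, while C7-C4 rises to a double bond and C4-C8 drops to a single bond.

What should we anticipate from these structures alone? The forecaster reasoned that the empty p orbital on boron would accept density from the alkene, while the breaking bond would donate into the allyl fragment. The forecaster pictured boron bridging C7 and C8, with partial anionic character on the allyl piece. The forecaster reasoned that an electron-deficient migrating group should make a concerted shift relatively easy. The aryl group on C8 should help spread the developing negative charge, and the meta chlorine should ease the climb a little further.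

The forecaster reasoned that the step would give up the conjugation between alkene and aryl ring. The forecaster thought the cis arrangement would twist the aryl ring and weaken that conjugation. A secondary carbon-boron bond should be slightly less favorable than the primary one. The forecaster argued that the benzylic position would bring some stabilization at boron. The forecaster expected the step to be uphill.

Now we need an energy, so we fix the convention: what follows is electronic energy at ωB97M-V/def2-TZVP on geometries from B3LYP-D3(BJ)/def2-SVP in the gas phase wherever nothing else is named, with each barrier counted from the reactant at its lowest located minimum. The calculation arrives at a barrier in electronic energy above the reactant at its lowest located minimum at ωB97M-V/def2-TZVP//B3LYP-D3(BJ)/def2-SVP in the gas phase that comes to 14.1 kcal/mol. As to that height, the blind forecast of 14.0 kcal/mol for the barrier in electronic energy above the reactant at its lowest located minimum at ωB97M-V/def2-TZVP//B3LYP-D3(BJ)/def2-SVP in the gas phase came out 0.1 kcal/mol too low, which counts as a hit.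

Next we move the zero. The same saddle point also carries a barrier in electronic energy above the minimum at the reactant end of the path at ωB97M-V/def2-TZVP//B3LYP-D3(BJ)/def2-SVP in the gas phase that comes to 13.0 kcal/mol.

Then we keep the structures and change the method. With the saddle point and the minima on both sides kept as optimised at B3LYP-D3(BJ)/def2-SVP, the barrier in electronic energy above the reactant at its lowest located minimum in the gas phase comes to 17.2 kcal/mol at B3LYP-D3(BJ)/def2-SVP, 10.9 kcal/mol at M06-2X/6-31G(d), 15.5 kcal/mol at ωB97X-D/6-311+G(d,p), 14.2 kcal/mol at ωB97X-D/def2-SVP and 14.1 kcal/mol at ωB97M-V/def2-TZVP. We take the shifts one at a time. Set against B3LYP-D3(BJ)/def2-SVP, M06-2X/6-31G(d)//B3LYP-D3(BJ)/def2-SVP lowers the barrier, counted from the reactant at its lowest located minimum, by 6.3 kcal/mol, both in electronic energy in the gas phase. The next entry on the board reads alike: set against B3LYP-D3(BJ)/def2-SVP, ωB97X-D/6-311+G(d,p)//B3LYP-D3(BJ)/def2-SVP lowers the barrier, counted from the reactant at its lowest located minimum, by 1.7 kcal/mol, both in electronic energy in the gas phase. The smaller basis gets its own line: set against B3LYP-D3(BJ)/def2-SVP, ωB97X-D/def2-SVP//B3LYP-D3(BJ)/def2-SVP lowers the barrier, counted from the reactant at its lowest located minimum, by 3.0 kcal/mol, both in electronic energy in the gas phase.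

Solvent comes last. For acetonitrile, going from the gas phase to a conductor-like polarizable continuum model of acetonitrile at B3LYP-D3(BJ)/def2-SVP, in electronic energy, moves the barrier, counted from the reactant at its lowest located minimum, by 0.5 kcal/mol, which counts as about the same. With its second model, going from the gas phase to the SMD (solvation model based on density) continuum model of acetonitrile at B3LYP-D3(BJ)/def2-SVP, in electronic energy, moves the barrier, counted from the reactant at its lowest located minimum, by 0.1 kcal/mol, which counts as about the same. Toluene is next: going from the gas phase to a conductor-like polarizable continuum model of toluene at B3LYP-D3(BJ)/def2-SVP, in electronic energy, moves the barrier, counted from the reactant at its lowest located minimum, by 0.3 kcal/mol, which counts as about the same. Its second model completes the set, since going from the gas phase to the SMD (solvation model based on density) continuum model of toluene at B3LYP-D3(BJ)/def2-SVP, in electronic energy, moves the barrier, counted from the reactant at its lowest located minimum, by 0.2 kcal/mol, which counts as about the same.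

Where does the step lead? It leads to a reaction energy in electronic energy between the minima at the two ends of the path at ωB97M-V/def2-TZVP//B3LYP-D3(BJ)/def2-SVP in the gas phase that comes to 3.2 kcal/mol. We also note a reaction energy in electronic energy between the minima at the two ends of the path at B3LYP-D3(BJ)/def2-SVP in the gas phase that comes to 4.6 kcal/mol. The calculation adds a reaction energy in electronic energy between the separate, relaxed molecules of the two sides at ωB97M-V/def2-TZVP//B3LYP-D3(BJ)/def2-SVP in the gas phase that comes to 3.2 kcal/mol. The blind forecast of 3.0 kcal/mol for the reaction energy in electronic energy between the separate, relaxed molecules of the two sides at ωB97M-V/def2-TZVP//B3LYP-D3(BJ)/def2-SVP in the gas phase came out 0.2 kcal/mol too low, which counts as a hit.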